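Let's read off the groups around the reacting atoms in `C([CH:4]N1C(=S)S/C(C1=O)=C\c1cc(OCC)c(cc1)O)(C)C.[CH2:9]=[CH:8]C#N>>CC([C@@H:4](N1C(=O)/C(SC1=S)=C/c1ccc(O)c(OCC)c1)[CH2:9][CH:8]C#N)C`. C4 is a radical carbon bearing one hydrogen and an isopropyl group, and it is bonded to the ring nitrogen. That nitrogen belongs to a five-membered ring and stands between a carbonyl group and a thiocarbonyl group. On the acrylonitrile, C9 is the unsubstituted methylene end and C8 carries the cyano group. In the product, C4-C9 is a new bond, C9-C8 becomes a single bond and the radical sits on C8.

The drawing shows an attack of a carbon radical on an alkene that bears an acceptor group.

The forecaster reasoned that the addition should be clearly exothermic because a sigma bond would replace a pi bond and the cyano group would stabilise the radical on C8. It expected an early transition state with a long forming bond. The forecaster pictured a moderately nucleophilic radical at C4 meeting an electron-poor alkene. The forecaster thought the isopropyl group and the flanking carbonyl and thiocarbonyl groups would impede the approach. Addition should also give up part of the delocalisation of the C4 radical into the nitrogen and thiocarbonyl system. The forecaster concluded that these factors would raise the barrier.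

Now let's turn to the calculation. The optimised structures give us C9-C8 at 1.33 Å in the path's first minimum. Next comes C4-C9 at 2.27 Å at the saddle point, with C9-C8 measuring 1.36 Å at the transition state. The guess of 2.28 Å for C4-C9 came out 0.01 Å too long. The structure on the right of the board carries C4-C9 at 1.54 Å at the product end of the path, with C9-C8 at 1.49 Å at the path's product end.

How high does the barrier lie? For the energies, gas-phase free energy (298 K, 1 atm, low modes after Grimme) is meant, measured from the two partners' complex. Behind both energies and geometries stands a neural network potential, OrbMol v2. We arrive at a barrier that comes to 7.3 kcal/mol. The blind forecast of 9.0 kcal/mol for the barrier ended up 1.7 kcal/mol too high. For the step as a whole we have a reaction energy that comes to -20.9 kcal/mol from one end of the path to the other. One arrangement and conformer of the partners was followed, and a lower one is not ruled out. The potential was fitted to ωB97M-V with def2-TZVPD.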